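`O=C(c1cc2n(c1)C[CH2:2][N:6]([CH2:1]2)[C:5]([CH:4]1CCCC[CH2:3]1)=[O:7])NO`

The part that moves is the amide at N6: C5, carrying O7 and a cyclohexyl ring through C4, turns about its bond to N6. `O=C(c1cc2n(c1)C[CH2:2][N:6]([CH2:1]2)[C:5]([CH:4]1CCCC[CH2:3]1)=[O:7])NO` N6 belongs to a ring fused to a pyrrole, and that pyrrole carries a hydroxamic acid on its outer edge. C1 joins N6 to a pyrrole carbon, while C2 joins N6 to a methylene that leads on to the pyrrole nitrogen. No bond forms or breaks: this is a rotation about the carbon-nitrogen bond of a tertiary amide. Keep your eye on O7 and on the two ring methylenes, C1 and C2, as you read. The origin of both energies and geometries is OrbMol v2, a neural network potential.

The forecaster, given only the drawing and the motion, began from the lone pair on N6, which delocalised into the carbonyl and gave C5-N6 a partial double-bond character that rotation had to break. With no polar surroundings to stabilise the more polar planar form, the forecaster judged that a simple tertiary amide lost somewhat less energy on turning in the gas phase. The cyclohexyl ring, the forecaster thought, pressed against whichever ring carbon lay on its side in the planar form, and the twisted saddle point released part of that strain, which took the barrier down a little. The two rotamers differed only in which ring methylene faced O7: C1, attached to the electron-rich pyrrole, had slightly positive hydrogens and seemed comfortable beside the oxygen, while C2, next to a flexible methylene, seemed to tolerate the cyclohexyl group about equally well. The forecaster therefore placed the end form only marginally above the start. At the saddle point, the forecaster reasoned, N6 lost its conjugation and pyramidalised, which stretched C5-N6 almost to a single-bond length.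

Now the calculated path, beginning with the geometry. At the start C1 stands on the side of O7, and at the end C2 does. At the start the torsion angle O7-C5-N6-C1 is about 10°, at the transition state -65°, at the end about -150°. At the start the dihedral angle O7-C5-N6-C2 is about 165°, at the transition state 61°, at the end about -5°. At the transition state C1 and C2 straddle the carbonyl plane and lean toward O7. A turn about C5-C4 comes with the motion. The torsion angle N6-C5-C4-C3 passes from about -20° through 63° at the saddle point to about 135°. C5-N6 is 1.38 Å at the start, 1.45 Å at the saddle and 1.38 Å at the end. The guess of 1.44 Å for the axis at the transition state was 0.01 Å too short. The sum of the three bond angles at N6 is 356° at the start, about 335° at the transition state and 353° at the end. Only one of the two paths over the top was calculated. At the start C5-O7 is 1.22 Å, at the transition state 1.21 Å, at the end 1.22 Å.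

Then come the energies, the numbers you will want for your own notes. The measure is gas-phase electronic energy, from the starting form, if nothing else is said. The molecule meets a barrier of 9.8 kcal/mol in electronic energy. The path began from one initial conformer. The same climb comes to 9.5 kcal/mol as the free energy of activation at 298 K (low modes after Grimme). The path also holds a barrier of 11.4 kcal/mol in electronic energy for the way back. On the barrier in electronic energy the forecaster offered 16.5 kcal/mol, which is 6.7 kcal/mol too high. Counted from the start, the final form is 1.6 kcal/mol lower in electronic energy. The free energy of the step at 298 K comes to -1.4 kcal/mol. The potential imitates ωB97M-V in def2-TZVPD. On end minus start in electronic energy the forecaster said 0.3 kcal/mol, which is 1.9 kcal/mol too high.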